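`C[Si](C)(C)[C@@H:2]1[C:8](=O)[CH:5]=[C:6]1c1ccncc1>>C[Si](C)(C)/[CH:2]=[C:6](/c1ccncc1)[CH:5]=[C:8]=O`

`COC[C:6]1=[CH:5][C:8](=O)[C@H:2]1[Si](C)(C)C>>COC/[C:6]([CH:5]=[C:8]=O)=[CH:2]/[Si](C)(C)C`

One class holds both reactions shown: taken from left to right as drawn, either one is an electrocyclic ring opening of a cyclobutenone to a vinylketene.

The single change between the two structures is the group on C6: a 4-pyridyl ring in the 4-pyridyl member, a methoxymethyl group in the methoxymethyl member. On the left-hand side of each reaction stands a cyclobutenone, a four-membered carbon ring made up of C2, C6, C5 and C8. C8 is the carbonyl carbon, a double bond joins C5 and C6, and C2 is a stereocentre bearing a hydrogen and a trimethylsilyl group. On the right-hand side of each reaction stands an open-chain vinylketene, in which the ring is gone and C8 is the central carbon of the ketene unit. The bond changes are the same in both members. C8-C2 breaks, leaving C8 and C2 unbonded on the right-hand side. C6-C2 rises to a double bond. C5-C6 drops to a single bond. C8-C5 rises to a double bond. The changed group stands directly on C6 on both sides, and C6 is an atom whose bonds change: on the left-hand side it is a ring atom, on the right-hand side a chain atom between C2 and C5. The 4-pyridyl ring is attached through the carbon opposite its nitrogen. The methoxymethyl group is attached through its methylene carbon, with the ether oxygen one atom beyond it.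

One definition serves both members: right-hand side less left-hand side, taken between the reactant and the product, each at its lowest located minimum; reaction energies are ranked with their signs, the more negative being the lower, and not ranked at 1.0 kcal/mol or less apart; the reaction energies compared come from the single level B3LYP-D3(BJ)/def2-SVP, for the gas phase; reactants and products keep the structures optimised at B3LYP-D3(BJ)/def2-SVP, where their harmonic frequencies are computed as well; free energy is meant at 298.15 K, with each molecule as an ideal gas at 1 atm. In electronic energy the reaction energy of the 4-pyridyl member is 1.1 kcal/mol and that of the methoxymethyl member -3.9 kcal/mol: a difference of 5.0 kcal/mol, and the methoxymethyl member lies lower. In free energy the 4-pyridyl member shows a reaction energy of -0.9 kcal/mol, the methoxymethyl member one of -5.9 kcal/mol; the methoxymethyl member's reaction energy is the lower of the two, by 5.0 kcal/mol. The difference, the methoxymethyl member's reaction energy less the 4-pyridyl member's, is itself a reaction energy: that of a formal exchange, the methoxymethyl member's reaction run forwards and the 4-pyridyl member's run backwards. On going from electronic energy to free energy the reaction energy of the 4-pyridyl member shifts by -2.0 kcal/mol, the one of the methoxymethyl member by -2.0 kcal/mol: the difference stays at -5.0 kcal/mol, the same to the tenth. The count for this class covers 275 pairs built from 256 reactions: the median sizes are 2.0 kcal/mol for the shift of a reaction energy and 0.5 kcal/mol for the change of a difference; in eight pairs out of ten the change stays at 1.0 kcal/mol or less; a lower member is named in electronic energy in 198 pairs; in free energy that member stays lower in 188, gives way in none, and the call is too close in 10; this pair is part of that count. On a further pair from this class, carry the difference in electronic energy over unchanged; eight times out of ten the difference in free energy lies within 1.0 kcal/mol of that; in 188 of the 198 ranked pairs the lower member stays the same; the 0.5 kcal/mol of a difference compares with 2.0 kcal/mol for a reaction energy on its own: at least double; the 1.0 kcal/mol reflects how the differences scatter, not how accurate the harmonic treatment is. The rule holds exactly here: the difference is the same to the tenth at both settings; and the methoxymethyl member keeps the lower reaction energy from electronic energy to free energy.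

How often such an estimate holds was counted on some computed cases of the class; for further cases it may hold less often.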